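How far along its path does the saddle point lie when this tetrazole gives off dinitrogen, and does this step go with its class?

Let us begin with what the drawing carries at the reacting atoms, in `CCOc1ccccc1-[c:9]1[n:5][n:6][n:1](C)[n:8]1>>CCOc1ccccc1[C:9]#[N+:8][N-:1]C.[N:5]#[N:6]`. On the left stands one molecule, built around a ring of five atoms: one carbon and four nitrogens. Walk round it from the carbon: C9, N5, N6, N1, N8, and back to C9. C9 carries an aryl group, a phenyl ring joined to C9 by a single bond. That phenyl ring has an ethoxy group on the ring carbon next to the point of attachment, so the oxygen stands ortho to the tetrazole. N1 carries a methyl group. N5, N6 and N8 carry no group at all: each is a bare ring nitrogen. So the two substituents of the ring sit on C9 and on N1, and these two ring atoms are separated by N8 on one side and by N5 and N6 on the other.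

The step drawn here, read from left to right, is a loss of dinitrogen from a 2,5-disubstituted tetrazole to a nitrile imine.

Now read the two sides against each other. On the right stand two molecules, and the ring is gone. C9-N5 breaks and N1-N6 breaks, and these are the two bonds of the ring that are lost. The fragment cut out is N5 with N6, and it leaves as `[N:5]#[N:6]`. N6-N5 is drawn as a triple bond in that small molecule. The other fragment keeps C9, N8 and N1 in a chain, with the aryl group still on C9 and the methyl group still on N1. C9-N8 is drawn as a triple bond in `CCOc1ccccc1[C:9]#[N+:8][N-:1]C`, with a formal plus charge on N8 and a formal minus charge on N1. Nothing new is joined: no two atoms bonded on the right are apart on the left. The ethoxy group and the phenyl ring are drawn the same on both sides. One molecule goes in and two come out, and the question for the path is how far C9-N5 and N1-N6 have come at the saddle point.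

Counted from the minimum at the reactant end of the path, the energies are electronic, at B3LYP-D3(BJ)/def2-SVP in the gas phase; how far a bond has come is measured by the share made of its change in Wiberg bond order from end to end of the path. The barrier comes to 41.5 kcal/mol, the reaction energy to +20.7 kcal/mol. At the saddle point C9-N5 measures 1.82 Å (bond order 0.52) and N1-N6 measures 2.10 Å (bond order 0.36). The 74 steps of its class, computed alike, have a median of 68% for how far the two breaking bonds have come at the saddle point, and eight of ten lie between 67% and 71%; here it is 67% on the mean: this step lies at the lower edge of that span, within a point of its end. These steps split at their median reaction energy, +20.4 kcal/mol: the less uphill half has its saddle points at a median of 68%, the other half at 69%: within a point of each other: in this class the two halves do not part; this step is of the more uphill half. Beside two other classes computed alike, from the most downhill on, each with its median reaction energy and the median of how far the bonds have come at its saddle points: a 1,3-dipolar cycloaddition of a nitrile imine to an alkene, 273 steps: -56.0 kcal/mol, 23%; a [2+2] cycloaddition of two ketenes to a 4-alkylidene beta-lactone (the diketene type), 251 steps: -30.8 kcal/mol, 33%; this step's class, 74 steps: +20.4 kcal/mol, 68%. A next step of this step's class has 3 points to allow for around the class's median: eight of ten or more of its steps keep within that.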